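Look first at what sits on the reacting atoms. In `[CH:7]#[N+:4][CH2-:6]` the nitrogen N4 stands between two carbon ends, C7 with one hydrogen and the methylene end C6, which is drawn with the negative charge while N4 is drawn with the positive one. In `CCS[CH:2]=[CH2:8]` the double bond joins C2 and C8, and the ethylthio group sits on C2 while C8 carries only hydrogens. What must happen? C7-C8 forms and C6-C2 forms, and the product `CCS[C@@H:2]1[CH2:6][N:4]=[CH:7][CH2:8]1` is a five-membered ring with a carbon-nitrogen double bond.

How high should the climb be? The forecaster reasoned that the three-atom partner is a very reactive species and that the barrier should therefore be low. It reasoned that the ethylthio group on the attacked carbon and the electron-rich character of both partners would push the barrier up somewhat. For the reaction energy, the forecaster argued that two new carbon-carbon bonds and the loss of the high-energy ylide should make it strongly negative. It thought that the lost conjugation between sulfur and the double bond would take a little away again.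

Now you need a convention: energies are given in electronic energy at ωB97M-V/def2-TZVP//B3LYP-D3(BJ)/def2-SVP in the gas phase, unless something else is named, and a barrier is counted from the separated molecules. For this saddle point the calculation gives a 6.0 kcal/mol barrier in electronic energy above the separated molecules at ωB97M-V/def2-TZVP//B3LYP-D3(BJ)/def2-SVP in the gas phase. On the barrier, the blind forecast of 8.0 kcal/mol for the barrier in electronic energy above the separated molecules at ωB97M-V/def2-TZVP//B3LYP-D3(BJ)/def2-SVP in the gas phase was 2.0 kcal/mol too high, which counts as a hit. The ring closure comes with a reaction energy of -75.8 kcal/mol in electronic energy between the separate, relaxed molecules of the two sides at ωB97M-V/def2-TZVP//B3LYP-D3(BJ)/def2-SVP in the gas phase. The blind forecast of -53.0 kcal/mol for the reaction energy in electronic energy between the separate, relaxed molecules of the two sides at ωB97M-V/def2-TZVP//B3LYP-D3(BJ)/def2-SVP in the gas phase was 22.8 kcal/mol too high.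

Is that the only number you may call the barrier? Let us change the kind of energy. Zero-point energy is the vibrational energy that a molecule keeps even in its lowest vibrational state. With it you get a 7.5 kcal/mol barrier in electronic energy with zero-point energy above the separated molecules at ωB97M-V/def2-TZVP//B3LYP-D3(BJ)/def2-SVP in the gas phase. Next comes a 6.9 kcal/mol barrier in enthalpy above the separated molecules at ωB97M-V/def2-TZVP//B3LYP-D3(BJ)/def2-SVP in the gas phase. Then you reach a 19.2 kcal/mol barrier in free energy (harmonic, 1 atm) above the separated molecules at ωB97M-V/def2-TZVP//B3LYP-D3(BJ)/def2-SVP in the gas phase. Treating the low modes differently leaves you with a 19.6 kcal/mol barrier in free energy (low modes after Grimme, 1 atm) above the separated molecules at ωB97M-V/def2-TZVP//B3LYP-D3(BJ)/def2-SVP in the gas phase. With the other standard state it is a 17.7 kcal/mol barrier in free energy (low modes after Grimme, 1 M) above the separated molecules at ωB97M-V/def2-TZVP//B3LYP-D3(BJ)/def2-SVP in the gas phase.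

What do other levels say on the same geometries? Side by side, the barrier in electronic energy above the separated molecules in the gas phase, always with the saddle point and the minima on both sides as optimised at B3LYP-D3(BJ)/def2-SVP, comes to 3.8 kcal/mol at B3LYP-D3(BJ)/def2-SVP, 1.9 kcal/mol at B3LYP-D3(BJ)/6-31G(d), 6.3 kcal/mol at ωB97X-D/6-311+G(d,p), 6.1 kcal/mol at ωB97X-D/def2-SVP and 6.0 kcal/mol at ωB97M-V/def2-TZVP. And a surrounding medium? For the first model, going from the gas phase to the SMD (solvation model based on density) continuum model of acetonitrile at B3LYP-D3(BJ)/def2-SVP, in electronic energy, raises the barrier, counted from the separated molecules, by 1.8 kcal/mol. For the second, going from the gas phase to the SMD (solvation model based on density) continuum model of toluene at B3LYP-D3(BJ)/def2-SVP, in electronic energy, moves the barrier, counted from the separated molecules, by 0.6 kcal/mol, which counts as about the same.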